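In `[CH:4]#[N+:3][S-:8].C[C:2](c1ncco1)=[O:1]>>C[C@@:2]1(c2ncco2)[CH:4]=[N:3][S:8][O:1]1`, C4-C2 and S8-O1 are the two bonds to be made, and no link between two atoms is lost outright.

As drawn, from left to right, this step is a 1,3-dipolar cycloaddition of a nitrile sulfide to a carbonyl group. This way round is one of two ways in which these two partners could add; calculation alone does not settle which way such partners take in an experiment.

What are the two molecules on the left? `[CH:4]#[N+:3][S-:8]` is the nitrile sulfide: a chain of C4, N3 and S8, with a hydrogen on C4, a triple bond between C4 and N3, a formal positive charge on N3 and a formal negative charge on S8. `C[C:2](=[O:1])c1ncco1` is a ketone: C2 carries a methyl group, a double bond to O1 and an oxazole ring, joined through the ring carbon that lies between the ring's nitrogen and oxygen.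

What stands on the right? There is one molecule, `C[C@@:2]1(c2ncco2)[CH:4]=[N:3][S:8][O:1]1`, and it carries a new five-membered ring. The atoms of that ring run C2, C4, N3, S8, O1.

Which drawn bonds change beyond the new ones? C2-O1 drops to a single bond. C4-N3, triple on the left, is double on the right. The formal charges on N3 and S8 are gone.

What sits at C2 on the right? Its four neighbours are the methyl group, the oxazole ring, O1 and C4, all different, and the product is drawn as one configuration at this stereocentre.

Electronic energies in the gas phase are used throughout; both levels are run on one set of geometries, from B3LYP-D3(BJ)/def2-SVP; a reaction energy is the difference between the separate, relaxed molecules of the two sides.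

This step's reaction energy is -12.6 kcal/mol at B3LYP-D3(BJ)/def2-SVP and -13.9 kcal/mol at B3LYP-D3(BJ)/def2-TZVP; the shift is -1.3 kcal/mol.

Within the class, over 63 counted steps, the shift has its median at +2.9 kcal/mol; +2.2 kcal/mol to +3.5 kcal/mol holds eight of ten; not among those counted, this step lies under that span.

On a further step of the class, add 2.9 kcal/mol to its reaction energy at B3LYP-D3(BJ)/def2-SVP to estimate the one at B3LYP-D3(BJ)/def2-TZVP; the margin is 0.7 kcal/mol (how far the span above reaches from its median); what the margin covers is the shift's spread among the counted steps, not the error of either level.

Worked on this step, -12.6 kcal/mol plus 2.9 kcal/mol makes -9.7 kcal/mol, against -13.9 kcal/mol at B3LYP-D3(BJ)/def2-TZVP; the difference, 4.2 kcal/mol, is outside the margin. B3LYP-D3(BJ)/def2-TZVP puts this step's reaction energy too high: on the same geometries ωB97M-V/def2-TZVP gives -24.1 kcal/mol.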